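Notes to self: read the drawing slowly, groups first. The reactant `C[C:8]1=[C:3](c2cccc(C#N)c2)[N:7](C)[C:4](=[O:2])[C:6]1=O` is built on a five-membered ring. Going round it, the atoms are N7, C3, C8, C6 and C4. N7 carries a methyl group and is bonded to C3 and C4. C3 bears the aryl ring with its cyano group. C8, next door, bears the other methyl group, and C3 and C8 share the ring's carbon-carbon double bond. C4 and C6 are neighbouring carbonyl carbons: C4 holds O2, C6 holds the other oxygen, and C6 closes the ring to C8.

The whole change as drawn: `C[C:8]1=[C:3](c2cccc(C#N)c2)[N:7](C)[C:4](=[O:2])[C:6]1=O>>C[C:8](/[C:3](c1cccc(C#N)c1)=[N:7]/C)=[C:6]=O.[C-:4]#[O+:2]`. As drawn, from left to right, this step is a loss of carbon monoxide from a pyrrole-2,3-dione to an imidoylketene.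

Now the bookkeeping. Two bonds break, N7-C4 and C4-C6. Both belong to C4, so C4 leaves the ring with O2 as carbon monoxide, `[C-:4]#[O+:2]`. C4 has three bonded atoms in the reactant, N7, C6 and O2, and O2 is the one it keeps. What remains is the open chain `C/[N:7]=[C:3](/[C:8](C)=[C:6]=O)c1cccc(C#N)c1`. In that chain N7-C3 rises to a double bond, C8-C3 drops to a single bond, and C6-C8 rises to a double bond; in the carbon monoxide, C4-O2 rises to a triple bond. C6 keeps its oxygen, C3 keeps the aryl ring, and C8 keeps its methyl group.

Conventions, for my later self. Throughout, energies are given in electronic energy at B3LYP-D3(BJ)/def2-SVP in the gas phase, unless something else is named, and a barrier is counted from the minimum at the reactant end of the path. Also, the charges are IAO charges and the bond orders are of Wiberg's kind, in the IAO basis.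

Look at C4 and its neighbours N7 and C6 in the calculation: at 2% of the stretch of the path in which the bonds change the electronic energy at B3LYP-D3(BJ)/def2-SVP in the gas phase is 10.9 kcal/mol above the minimum at the reactant end of the path, with N7-C4 at 1.41 Å (bond order 1.08), C4-C6 at 1.71 Å (0.79).

How high is the barrier for this step? In the calculation the step has a 49.9 kcal/mol barrier in electronic energy above the minimum at the reactant end of the path at B3LYP-D3(BJ)/def2-SVP in the gas phase. Beside it stands a 47.2 kcal/mol barrier in electronic energy above the minimum at the reactant end of the path at ωB97M-V/def2-TZVP//B3LYP-D3(BJ)/def2-SVP in the gas phase.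

Where on the way does the transition state lie? The transition state lies at 58% of the stretch of the path in which the bonds change. The path has a single stage.

How far have the bond changes come at that saddle point? Judged by how far the bond changes have come at the transition state, 74% on average (under 40% early, over 60% late), the transition state is late; the per cent of the stretch says where it lies on the way, which is another measure.

Back to C4 with N7 and C6 once more: at 58% of the stretch of the path in which the bonds change the electronic energy at B3LYP-D3(BJ)/def2-SVP in the gas phase is 49.9 kcal/mol above the minimum at the reactant end of the path, with N7-C4 at 2.11 Å (bond order 0.30), C4-C6 at 2.27 Å (0.24).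

The point at 58% of that stretch is not the path's end: its energy stands 9.2 kcal/mol above the minimum at the product end of the path. The step as drawn comes with a 40.7 kcal/mol reaction energy in electronic energy between the minima at the two ends of the path at B3LYP-D3(BJ)/def2-SVP in the gas phase. With the geometries unchanged, a better level, ωB97M-V/def2-TZVP, gives this step a reaction energy of +31.6 kcal/mol.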